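In `O=[N+]([O-])c1cccc([C:5]2=[C:6](Cl)[CH2:1][O:9][C:4](=O)[CH2:8]2)c1>>O=[C:4]=[O:9].O=[N+]([O-])c1cccc([C:5](=[CH2:8])[C:6](Cl)=[CH2:1])c1`, a chlorine atom sits on C6 and a phenyl ring with a nitro group in the meta position sits on C5. C5 and C6 are the two ends of the ring double bond. The step drawn here, read from left to right, is a retro-hetero-Diels-Alder loss of carbon dioxide from a 3,6-dihydro-2-pyranone to a diene.

What does the reactant consist of? It is a six-membered lactone ring, read round as C5, C6, C1, O9, C4 and C8, with the nitrophenyl group outside it. C1 is a methylene group between C6 and the ring oxygen O9. C8 is a methylene group between C5 and the carbonyl carbon C4. C4 also bears a carbonyl oxygen outside the ring.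

Which bonds are lost? C8-C4 breaks, and C1-O9 breaks. Both are single bonds of the ring, and each joins a methylene carbon to an atom of the ester group. With both gone the ring is open, and C4 stands apart with its two oxygens.

Which bonds change their order? C8-C5 rises to a double bond, and C6-C1 rises to a double bond. O9-C4 rises to a double bond as well. C5-C6, the double bond of the reactant, drops to a single bond.

What stays in place? The chlorine atom stays on C6 and the nitrophenyl group on C5. C1 and C8 each keep their two hydrogens, and the carbonyl oxygen stays on C4. The nitro group and the phenyl ring take no part in any bond change.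

What comes out? The products are carbon dioxide `O=[C:4]=[O:9]`, with two carbon-oxygen double bonds at C4, and the open-chain diene `[CH2:1]=[C:6](Cl)[C:5](=[CH2:8])c1cccc([N+](=O)[O-])c1`, whose new double bonds end in the methylene carbons C1 and C8.

Electronic energies in the gas phase, barriers from the reactant at its lowest located minimum; both levels on geometries from B3LYP-D3(BJ)/def2-SVP. This step's barrier is 41.5 kcal/mol at B3LYP/def2-SVP and 39.9 kcal/mol at B3LYP-D3(BJ)/def2-SVP: it moves by -1.6 kcal/mol. The 476 steps of its class computed alike show -1.0 kcal/mol in the median for that change, eight of ten between -1.7 kcal/mol and -0.1 kcal/mol: this step lies inside that span. What to allow for on a next step of this class computed alike: 0.9 kcal/mol around the barrier at B3LYP/def2-SVP with the class's median added, as in eight of ten or more of these steps. For this step the sum is 40.5 kcal/mol and the barrier at B3LYP-D3(BJ)/def2-SVP 39.9 kcal/mol: 0.6 kcal/mol apart, within the allowance.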